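`C[B:8](C)[O:2][CH:5]=[CH2:7].Fc1ccc([CH:9]=[O:6])cc1`

The ring to keep in view runs through six atoms, B8, O2, C5, C7, C9 and O6, in the reaction `C[B:8](C)[O:2][CH:5]=[CH2:7].Fc1ccc([CH:9]=[O:6])cc1>>C[B:8](C)[O:6][C@@H:9](c1ccc(F)cc1)[CH2:7][CH:5]=[O:2]`. The step drawn here, read from left to right, is an aldol addition of a boron enolate to an aldehyde over a ring of six in which boron passes from the enolate's oxygen to the aldehyde's. Partner A is `[CH2:7]=[CH:5][O:2][B:8](C)C`, which bears O2, C5, C7 and B8, and partner B is `[O:6]=[CH:9]c1ccc(F)cc1`, which bears O6 and C9.

Reading the drawing, two bonds form, C7-C9 and B8-O6, and one breaks, O2-B8. Around the ring, C5-O2 rises to a double bond, C7-C5 drops to a single bond, and O6-C9 drops to a single bond. B8 carries two methyl groups on both sides of the arrow. C7 is a bare methylene end, and C5 carries one hydrogen. C9 carries one hydrogen and a benzene ring with fluorine para to it.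

What is open? How long are the three bonds at the saddle point? Does boron sit midway between its two oxygens there?

The optimised structure has a C7-C9 distance of 2.14 Å at the transition state. For boron, B8-O6 at the transition state, 1.55 Å, and O2-B8, 1.55 Å, are about the same. The six atoms there form a chair.

By bond order is meant the Wiberg bond order in the IAO basis, by charge the IAO charge. How far has each bond come? C7-C9 has made 40% of its change in bond order at the transition state, B8-O6 has made 58% of its change in bond order, and O2-B8 has made 35% of its change in bond order. Of the two bonds at boron, B8-O6 is further along than O2-B8 at the transition state. On average the three forming and breaking bonds stand at 45% of their change in bond order at the transition state, and the transition state is central.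

Which partner gives up electrons on the way there? Partner B has given up 0.05 e of charge at the transition state, and partner A has taken up 0.05 e of charge at the transition state.

What does it cost to bend each partner into shape? Unless something else is named, barriers are counted from the complex of the two partners and given in electronic energy, in the gas phase, at B3LYP-D3(BJ)/def2-SVP. The electronic distortion energy of partner B at B3LYP-D3(BJ)/def2-SVP in the gas phase, 11.5 kcal/mol, is smaller than that of partner A, 45.9 kcal/mol. Set against this is an electronic interaction energy of -58.3 kcal/mol between the two distorted partners at the transition state at B3LYP-D3(BJ)/def2-SVP in the gas phase.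

How high is the barrier? The calculation arrives at a 6.0 kcal/mol barrier at B3LYP-D3(BJ)/def2-SVP in the gas phase, in electronic energy, above the complex of the two partners. And where does the step end? The path closes on a -16.5 kcal/mol reaction energy at B3LYP-D3(BJ)/def2-SVP in the gas phase, in electronic energy, between the minima at the two ends of the path.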